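`O=[C:4]([N:6]=[N+:8]=[N-:2])[C:9]1(C2OCCO2)CCC1`

C9 is a ring carbon of a cyclobutane, and outside that ring it carries two groups: a dioxolane, joined through its acetal carbon, and the carbonyl carbon C4. C4 in turn bears the carbonyl oxygen and the azide chain, whose atoms run N6, N8, N2, with a formal positive charge on N8 and a formal negative charge on N2. The step as drawn is `O=[C:4]([N:6]=[N+:8]=[N-:2])[C:9]1(C2OCCO2)CCC1>>[N:2]#[N:8].O=[C:4]=[N:6][C:9]1(C2OCCO2)CCC1`. As drawn, from left to right, this step is a Curtius rearrangement. The left side is a single molecule, an acyl azide. The right side is two molecules: dinitrogen, built from N2 and N8, and an isocyanate that holds every other atom. The new bond on the product side is C9-N6, which ties the cyclobutane carbon directly to the nitrogen. Two bonds are gone: C9-C4, which joined the ring carbon to the carbonyl carbon, and N6-N8, which joined the inner azide nitrogen to the rest of the chain. C4-N6, single on the left, rises to a double bond, and C4 ends up between N6 and the oxygen with a double bond to each. N8-N2, drawn double in the azide, is the triple bond of dinitrogen. Both product molecules are drawn with no formal charges. The two reaction energies told here are taken between the separate, relaxed molecules of the two sides, as the product side's energy less the reactant side's; a single level serves throughout, B3LYP-D3(BJ)/def2-SVP in the gas phase, for geometries and harmonic frequencies too; throughout this class one molecule becomes two; 298.15 K, every species an ideal gas at 1 atm. A correction of -12.4 kcal/mol leads from this step's reaction energy of -48.7 kcal/mol in electronic energy to -61.1 kcal/mol in free energy. -10.8 kcal/mol is the entropy term by itself: splitting one molecule into two trades vibration for translation and rotation; the remaining -1.6 kcal/mol of the correction comes from zero-point energy and thermal enthalpy. Over all 8,144 computed steps in which one molecule becomes two, whatever their class, none larger than 24 non-hydrogen atoms, the median correction is -15.1 kcal/mol, four in five from -17.1 kcal/mol to -13.3 kcal/mol; for a step whose class is not counted, that gives: electronic reaction energy less 15.1 kcal/mol, margin 2.0 kcal/mol. The margin is too narrow for some kinds of splitting, though, which take off about 18 kcal/mol. In this class by itself 224 steps are counted: a median correction of -12.7 kcal/mol, with four in five from -13.3 kcal/mol to -12.0 kcal/mol; this step's own correction lies inside that range. For a further step of the class: take 12.7 kcal/mol off its electronic reaction energy to obtain the one in free energy; margin 0.7 kcal/mol, that range's farthest reach from its median; a margin here is on the correction alone, not on the reaction energy's own accuracy. Worked on this step, the rule by the count of molecules gives -63.8 kcal/mol; computed: -61.1 kcal/mol; 2.7 kcal/mol apart, outside the count's margin of 2.0 kcal/mol. The class's rule on this step: -48.7 kcal/mol less 12.7 kcal/mol gives -61.4 kcal/mol, 0.3 kcal/mol from the computed -61.1 kcal/mol, inside the class's margin of 0.7 kcal/mol; of the two the class's rule lands nearer. This step's electronic reaction energy is better taken from ωB97M-V/def2-TZVP, which on the same geometries gives -58.1 kcal/mol.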